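`CC[C:6]1(CC)[CH:10]=[CH:2][CH:8]=[CH:7][CH2:1][S:9]1(=O)=O`

Two ethyl groups sit on C6, two doubly bonded oxygens on S9 and two hydrogens on C1 in the reaction as drawn: `CC[C:6]1(CC)[CH:10]=[CH:2][CH:8]=[CH:7][CH2:1][S:9]1(=O)=O>>CC[C:6](CC)=[CH:10]/[CH:2]=[CH:8]\[CH:7]=[CH2:1].O=[S:9]=O`. As drawn, from left to right, this step is a cheletropic loss of sulfur dioxide from a 2,7-dihydrothiepine 1,1-dioxide to a hexa-1,3,5-triene whose middle double bond is cis along the chain. The reactant `CC[C:6]1(CC)[CH:10]=[CH:2][CH:8]=[CH:7][CH2:1][S:9]1(=O)=O` is a seven-membered ring with S9 as its one ring atom other than carbon. S9 is bonded to C6 and to C1, the two ring carbons that carry no double bond. Between these two carbons runs the chain C10, C2, C8, C7, with C10-C2 and C8-C7 drawn as double bonds and C2-C8 as the single bond that joins them. Each of these four chain carbons bears one hydrogen, and C6 bears none. Two bonds break, C6-S9 and C1-S9, and S9 leaves with its two oxygens as `O=S=O`. In the open chain `[CH2:1]=[CH:7]/[CH:8]=[CH:2]\[CH:10]=[C:6](CC)CC`, C6-C10 rises to a double bond, which places the two ethyl groups on a doubly bonded carbon. C2-C8 also rises to a double bond. C7-C1 rises to a double bond as well, with C1 now a methylene end. C10-C2 and C8-C7 each drop to a single bond. Barriers from the reactant at its lowest located minimum, in electronic energy, in the gas phase, on geometries optimised at B3LYP-D3(BJ)/def2-SVP. This step's barrier is 18.8 kcal/mol at B3LYP-D3(BJ)/def2-SVP and 34.6 kcal/mol at ωB97M-V/def2-TZVP: it moves by +15.8 kcal/mol. In its class the 137 steps computed alike have a median move of +16.9 kcal/mol; eight of ten are found in the span from +16.2 kcal/mol to +17.3 kcal/mol: this step lies under the lower end of that span. An estimate for a next step of the class computed alike: its barrier at B3LYP-D3(BJ)/def2-SVP and the class's median on top, 0.7 kcal/mol either way, for the barrier at ωB97M-V/def2-TZVP; eight of ten or more of the counted steps bear that out. Left as it stands, this step's 18.8 kcal/mol at B3LYP-D3(BJ)/def2-SVP lies 15.8 kcal/mol from its barrier at ωB97M-V/def2-TZVP; counting the median in, the sum is 35.7 kcal/mol, the distance 1.1 kcal/mol: outside the allowance. This step is itself among the 137 steps counted.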